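We begin with the frontier orbitals, and for those the board needs its two molecules: partner A is `C[C:9]1=[CH:13][CH2:4][CH2:7][CH:6]=[C:8]1c1ccncc1`, which bears H4, C4, C6, C7, C8, C9, H7 and C13, and partner B is `[CH:3]#[CH:11]`, which bears C3 and C11. For partner A the calculation places the HOMO of partner A at -6.0 eV at B3LYP-D3(BJ)/def2-SVP and the LUMO of partner A at -1.2 eV at B3LYP-D3(BJ)/def2-SVP. Partner B has the HOMO of partner B at -8.0 eV at B3LYP-D3(BJ)/def2-SVP and the LUMO of partner B at 1.0 eV at B3LYP-D3(BJ)/def2-SVP. Across the pair, that makes a gap of 6.9 eV from the HOMO of partner A to the LUMO of partner B at B3LYP-D3(BJ)/def2-SVP, beside a gap of 6.7 eV from the HOMO of partner B to the LUMO of partner A at B3LYP-D3(BJ)/def2-SVP. Which way does charge move once the two meet? We leave that question open for now and draw the whole change: `C[C:9]1=[CH:13][CH2:4][CH2:7][CH:6]=[C:8]1c1ccncc1.[CH:3]#[CH:11]>>C[c:9]1[cH:13][cH:4][cH:7][cH:6][c:8]1-c1ccncc1.[CH2:3]=[CH2:11]`. As drawn, from left to right, this step is a transfer of two hydrogens from a cyclohexadiene to an alkyne, drawn as one step.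

Now let us read the labels. Partner A has a ring of six carbons, and in it C4 and C7 are neighbours. H4 sits on C4 and H7 sits on C7. Both hydrogens have to reach the alkyne carbons, H4 going to C3 and H7 going to C11. So two bonds form, H4-C3 and H7-C11, and two break, H4-C4 and C7-H7. C3-C11 drops to a double bond, and the ring of partner A ends as a benzene ring. What about the groups? C9 bears a methyl group and C8 bears a pyridine ring. The ring carbons next to the reacting pair, C13 beside C4 and C6 beside C7, each carry one hydrogen. Neither group stands on a reacting atom.

That leaves us with several questions. Do the four bonds change in a single sweep or in stages? Does one hydrogen run ahead of the other? Where between the two ends does the saddle point lie?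

The charges are IAO charges and the bond orders are of Wiberg's kind, in the IAO basis, at B3LYP-D3(BJ)/def2-SVP. Along the path the bonds change in one stage. On the ring side, along the path C7-H7 and H4-C4 change together. On the alkyne side, along the path H7-C11 and H4-C3 change together. The two breaking bonds start out with H4-C4 at 1.11 Å at the reactant end of the path and C7-H7 at 1.10 Å. The optimised structure then has lengths of 1.52 Å for H4-C3 and 1.51 Å for H7-C11 and 1.25 Å for H4-C4 and 1.26 Å for C7-H7 at the transition state, and its vibrations include a single imaginary frequency of 1267i cm-1.

How far along is each bond at that point? The four forming and breaking bonds have made 34% of their change in bond order on average at the transition state, and at the transition state, H4-C3, H7-C11, H4-C4 and C7-H7 are about equally far along. For the whole set of bonds the calculation puts a synchronicity of 0.98 at the transition state. This is an early transition state.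

We can now return to our question on charge: partner A has given up 0.11 e of charge at the transition state, and partner B has taken up 0.11 e of charge at the transition state.

What remains is how high the climb is and where the step ends. What follows is electronic energy at ωB97M-V/def2-TZVP on geometries from B3LYP-D3(BJ)/def2-SVP in the gas phase, with each barrier counted from the complex of the two partners, wherever nothing else is named. The climb comes out as a 37.2 kcal/mol barrier in electronic energy above the complex of the two partners at ωB97M-V/def2-TZVP//B3LYP-D3(BJ)/def2-SVP in the gas phase. At the far end of the step stands a reaction energy that comes to -50.6 kcal/mol in electronic energy between the minima at the two ends of the path at ωB97M-V/def2-TZVP//B3LYP-D3(BJ)/def2-SVP in the gas phase.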